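The forecaster thought of a single coupled shift through a ring of six atoms, with nothing ionic having to separate. Let us put the step on the board: `FC(F)(F)[C:4](=[CH2:3])[CH2:6][O:5][C:2]#[N:9]>>FC(F)(F)[C:4]([CH2:3][N:9]=[C:2]=[O:5])=[CH2:6]`.

We start by reading the drawing. In the reactant `[CH2:3]=[C:4]([CH2:6][O:5][C:2]#[N:9])C(F)(F)F` the oxygen O5 sits on C6, and O5 carries the cyano group, with C2 bonded to O5 and N9 at the open end. C4 bears the trifluoromethyl group and joins C6 to the alkene end, C3. To reach the product `[CH2:6]=[C:4]([CH2:3][N:9]=[C:2]=[O:5])C(F)(F)F`, N9-C3 forms and O5-C6 breaks. In the same step C2-O5 rises to a double bond, C6-C4 rises to a double bond, C4-C3 drops to a single bond and N9-C2 drops to a double bond.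

The forecaster argued that the isocyanate product should be far more stable than the cyanate, and mistakenly held that the triple bond of the cyano group would be an excellent acceptor at nitrogen, when that group is in fact electrophilic at carbon and nucleophilic at nitrogen. The forecaster reasoned that the trifluoromethyl group on C4 would pull electron density from the alkene and, following that mistaken view of the nitrogen, that C3 would be somewhat less nucleophilic toward N9. The forecaster expected that effect to raise the barrier only modestly. The forecaster expected an early transition state because the step should release much energy and the bond changes should be coupled. The forecaster pictured O5-C6 as stretched but not yet far from its equilibrium value, and it pictured N9-C3 as still long.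

Now we turn to the calculation and walk around the saddle point. The optimised structure has a single imaginary frequency of 347i cm-1. The path runs in one stage.

On the breaking bond we begin with O5-C6 measuring 1.46 Å at the reactant end of the path and arrive at O5-C6 measuring 1.96 Å at the transition state. The forecast of 1.90 Å for O5-C6 was 0.06 Å too short, which counts as a hit.

Now the forming bond, where the saddle point has N9-C3 measuring 2.33 Å. The forecast of 2.25 Å for N9-C3 was 0.08 Å too short, which counts as a hit. For scale, we also write down N9-C3 measuring 1.44 Å at the product end of the path.

Lengths alone leave us wanting a second measure, so we fix our terms: charges are IAO charges and bond orders are Wiberg bond orders in the IAO basis, at B3LYP-D3(BJ)/def2-SVP. The two bonds that form and break carry N9-C3 with a bond order of 0.22 at the transition state and O5-C6 with a bond order of 0.40. On the cyanate side of the ring we have C2-O5 with a bond order of 1.50 and N9-C2 with a bond order of 2.38. On the allyl side we have C6-C4 with a bond order of 1.35 and C4-C3 with a bond order of 1.54.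

How far have the two main bonds travelled? N9-C3 has covered 22% of the way to its product bond order, and O5-C6 has covered 55% of the way to its product bond order. The two forming and breaking bonds have made 38% of their change in bond order on average. On where this saddle point lies along the path: the blind forecast that the transition state would be early holds: this is an early transition state.

We can add the sequence to the board: along the path O5-C6 changes before N9-C3. In the motion across the saddle point, of the stretching of the two forming and breaking bonds in the imaginary mode, O5-C6 makes up 55%. For the charges, we pair -0.28 e on O5 at the reactant end of the path with -0.36 e on O5 at the transition state. At the other heteroatom, we pair -0.31 e on N9 at the reactant end of the path with -0.38 e on N9 at the transition state.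

That leaves the energies, and we agree on terms for them as well: what follows is electronic energy at ωB97M-V/def2-TZVP on geometries from B3LYP-D3(BJ)/def2-SVP in the gas phase wherever nothing else is named, with each barrier counted from the minimum at the reactant end of the path. Across the whole step the calculation has a reaction energy in electronic energy between the minima at the two ends of the path at ωB97M-V/def2-TZVP//B3LYP-D3(BJ)/def2-SVP in the gas phase that comes to -27.1 kcal/mol.

The surrounding medium comes next: going from the gas phase to the SMD (solvation model based on density) continuum model of acetonitrile at B3LYP-D3(BJ)/def2-SVP, in electronic energy, lowers the barrier, counted from the reactant at its lowest located minimum, by 1.1 kcal/mol. For the other solvent, going from the gas phase to the SMD (solvation model based on density) continuum model of toluene at B3LYP-D3(BJ)/def2-SVP, in electronic energy, moves the barrier, counted from the reactant at its lowest located minimum, by 0.8 kcal/mol, which counts as about the same.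

Last comes the height of the climb. With the saddle point and the minima on both sides kept as optimised at B3LYP-D3(BJ)/def2-SVP, the barrier in electronic energy above the minimum at the reactant end of the path in the gas phase comes to 16.2 kcal/mol at B3LYP-D3(BJ)/def2-SVP, 13.9 kcal/mol at B3LYP-D3(BJ)/def2-TZVP, 23.1 kcal/mol at M06-2X/6-31G(d), 18.9 kcal/mol at PBE0-D3(BJ)/def2-SVP and 19.4 kcal/mol at ωB97M-V/def2-TZVP. The blind forecast of 24.0 kcal/mol for the barrier in electronic energy above the minimum at the reactant end of the path at ωB97M-V/def2-TZVP//B3LYP-D3(BJ)/def2-SVP in the gas phase was 4.6 kcal/mol too high.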